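In `[CH:7]#[N+:3][NH-:5].C[C:9](C#N)=[CH2:1]>>C[C@@:9]1(C#N)[NH:5][N:3]=[CH:7][CH2:1]1` the bonds to be made are C7-C1 and N5-C9. Of the bonds already present, C7-N3 drops to a double bond and C1-C9 drops to a single bond. The step drawn here, read from left to right, is a 1,3-dipolar cycloaddition of a nitrile imine to an alkene.

Start with the nitrile imine, `[CH:7]#[N+:3][NH-:5]`. It is a chain of three heavy atoms, C7, N3 and N5. C7 is a carbon with one hydrogen, joined by a triple bond to N3, and N3 carries the formal plus charge. N3 is joined by a single bond to N5, which carries the formal minus charge and one hydrogen. Each end of the chain bears that one hydrogen and no other group, so this partner brings no substituent to the reacting atoms.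

The alkene, `C[C:9](C#N)=[CH2:1]`, is where the substituents are. C1 is a methylene end with two hydrogens, joined by a double bond to C9. C9 is the substituted end: it bears a methyl group and a cyano group and has no hydrogen.

The labels pair the ends up. The carbon end of the nitrile imine, C7, goes onto the methylene end, C1. The nitrogen end, N5, goes onto the substituted carbon, C9.

The product, `C[C@@:9]1(C#N)[NH:5][N:3]=[CH:7][CH2:1]1`, is a neutral five-membered ring that runs C9, N5, N3, C7, C1 and back to C9. The formal charges on N3 and N5 are gone from the drawing. C7 keeps its hydrogen and now sits in a double bond to N3 and a single bond to C1. N5 keeps its hydrogen and has single bonds to N3 and C9. C1 is now a ring methylene between C7 and C9. C9 holds the methyl group, the cyano group, N5 and C1, and it is the one stereocentre drawn in the product.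

At the saddle point the reacting atoms C7, N3, N5, C9 and C1 form a ring of five atoms. How far have C7-C1 and N5-C9 come at that point?

A bond's progress is the share made of its change in Wiberg bond order from end to end of the path; the energies, electronic, in the gas phase, at B3LYP-D3(BJ)/def2-SVP, count from the complex of the two partners. This step's barrier is 8.0 kcal/mol and its reaction energy -52.4 kcal/mol. The saddle point has C7-C1 at 2.24 Å (bond order 0.30) and N5-C9 at 2.50 Å (bond order 0.18). There the two forming bonds have come 24% of their way on the mean; in its class, 273 steps computed alike, the median is 23% and eight of ten lie between 19% and 26%: this step lies inside that span. Up to a reaction energy of -56.0 kcal/mol, their median, these steps make up the more downhill half, with saddle points at a median of 22%; the other half at 25%: in this class the bonds have come less far at the saddle points of the more downhill steps; this step is of the less downhill half. Three classes, computed alike and ordered by their median reaction energies, each with that median and, behind it, the median of how far the bonds have come at its saddle points: this step's own class, 273 steps: -56.0 kcal/mol, 23%; 165 steps of the kind a hetero-Diels-Alder reaction of a heterodiene with an alkene: -29.0 kcal/mol, 35%; 71 steps of the kind a 1,3-dipolar cycloaddition of nitrous oxide to an alkene: +0.9 kcal/mol, 42%. Within 4 points of the median of this step's class: there lie eight of ten or more of its steps, and so much a next step of the class has to allow for; less far the more downhill that next step is. At the more reliable ωB97M-V/def2-TZVP the median reaction energy for the 1,3-dipolar cycloaddition of nitrous oxide to an alkene would be about -5 kcal/mol in place of +0.9 kcal/mol, so over half of the steps counted for it are downhill, not uphill.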